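What could the forecaster see? It had the structures and the bonds that change, and it knew what was being asked. It had no energy, no distance and no bond order from the calculation. You start from the same drawing: `COC(=O)[C@@H]1[C@@H](OC)[C@:3]2(C)[N:9]=[CH:7][C@H:6]1[N:2]=[N:1]2>>COC(=O)[C@@H]1[C@@H](OC)[C:3](C)=[N:9][CH:7]=[CH:6]1.[N:2]#[N:1]`.

As drawn, from left to right, this step is a retro-Diels-Alder loss of dinitrogen from the bicyclic adduct of an azine and an alkene.

Read the left side with me. C3 carries a methyl group and is bonded to N9 and N1. C6 is bonded to C7 and N2. N1 and N2 share a double bond, so these two nitrogens bridge C3 and C6. N9 and C7 share a double bond as well and form a second bridge. The third bridge holds the carbon with the methoxy group and the carbon with the ester group.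

Which bonds have to go? C3-N1 and N2-C6 break. C3-N9 rises to a double bond, C6-C7 rises to a double bond, N1-N2 rises to a triple bond, and C7-N9 drops to a single bond. N1 and N2 leave as dinitrogen.

What would you reason from that drawing? The forecaster reasoned that the driving force is large, and that the two new double bonds end up conjugated through N9. It reasoned that both carbon-nitrogen bonds must loosen before the nitrogen-nitrogen bond gains its full stabilisation. The forecaster concluded that this loosening would fix the height of the barrier.

Which end should give way further? The forecaster argued that the lone pair of N9 could support electron deficiency at the quaternary C3. The forecaster expected C3-N1 to stretch further at the transition state than N2-C6. Cleavage at C6 should be less advanced. The forecaster judged that partial cleavage of both bonds would place the transition state centrally on the path.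

Now turn to the calculation. Barriers are counted from the reactant at its lowest located minimum; unless something else is named they are given in electronic energy, in the gas phase, at ωB97M-V/def2-TZVP//B3LYP-D3(BJ)/def2-SVP. The balance of the whole step stands at a reaction energy of -33.7 kcal/mol in electronic energy between the separate, relaxed molecules of the two sides at ωB97M-V/def2-TZVP//B3LYP-D3(BJ)/def2-SVP in the gas phase.

How high is the climb? With the saddle point and the minima on both sides kept as optimised at B3LYP-D3(BJ)/def2-SVP, the barrier in electronic energy above the reactant at its lowest located minimum in the gas phase comes to 6.6 kcal/mol at B3LYP-D3(BJ)/def2-SVP, 8.5 kcal/mol at PBE0-D3(BJ)/def2-TZVP, 9.9 kcal/mol at ωB97X-D/6-311+G(d,p), 9.6 kcal/mol at ωB97X-D/def2-TZVP and 9.8 kcal/mol at ωB97M-V/def2-TZVP. The blind forecast of 28.0 kcal/mol for the barrier in electronic energy above the reactant at its lowest located minimum at ωB97M-V/def2-TZVP//B3LYP-D3(BJ)/def2-SVP in the gas phase was 18.2 kcal/mol too high.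

Next, take the two breaking bonds. You begin with a C3-N1 distance of 1.52 Å at the reactant end of the path and an N2-C6 distance of 1.51 Å. The optimised saddle structure then gives a C3-N1 distance of 1.79 Å at the transition state. The forecast of 2.20 Å for C3-N1 was 0.41 Å too long. For the other bond, you read an N2-C6 distance of 1.83 Å. The forecast of 1.90 Å for N2-C6 was 0.07 Å too long, which counts as a hit.

What remains is the look of the transition state. The bond orders are of Wiberg's kind, in the IAO basis and the charges are IAO charges, at B3LYP-D3(BJ)/def2-SVP. The two breaking bonds show a C3-N1 bond order of 0.59 at the transition state and an N2-C6 bond order of 0.58. Around them stand a C3-N9 bond order of 1.23, a C6-C7 bond order of 1.23 and a C7-N9 bond order of 1.60. The departing nitrogens show an N1-N2 bond order of 2.33.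

And how does the path run? Along the path N2-C6 and C3-N1 change together, and the path runs in one stage. On average the two breaking bonds stand at 37% of their change in bond order at the transition state. The blind forecast that the transition state would be central does not hold: the saddle point is early.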